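`c1ccc(C[C:2]2=[CH:8][CH:4]=[CH:6][C@@H:9]2[SiH3:1])cc1>>c1ccc(C[C:2]2([SiH3:1])[CH:9]=[CH:6][CH:4]=[CH:8]2)cc1`

`CO[C:2]1=[CH:8][CH:4]=[CH:6][C@@H:9]1[SiH3:1]>>CO[C:2]1([SiH3:1])[CH:8]=[CH:4][CH:6]=[CH:9]1`

The two reactions shown share their class: either one, taken from left to right as drawn, is a [1,5]-sigmatropic shift of a silyl group around a cyclopentadiene ring.

Both the benzyl member and the methoxy member are built on the same five-membered carbon ring, and each has one silyl group on that ring on either side of the arrow. The atom labels run the same way in the two reactions, and the bonds that change are the same in both. On the left-hand side, Si1 stands on C9, the saturated ring carbon, right next to C2. On the right-hand side, Si1 stands on C2, which is now the saturated ring carbon. The right-hand side has a new Si1-C2 bond, and the Si1-C9 bond is gone. C2-C8 and C4-C6 each drop to a single bond. C9-C6 and C8-C4 each rise to a double bond. The one group that is changed is the substituent on C2: a benzyl group, joined through its methylene carbon, in the benzyl member, and a methoxy group, joined through its oxygen, in the methoxy member. On the left-hand side that group stands on a double-bonded ring carbon next to C9, the carbon holding silicon. On the right-hand side it shares C2 with the silyl group. Either way, it stands directly on an atom whose bonds change.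

Reactants and products keep their gas-phase structures, and the solvent model is applied to these in a single-point calculation; a reaction energy is, for both members, the difference between the reactant and the product, each at its lowest located minimum, left-hand side subtracted from right-hand side; what is compared throughout is the electronic reaction energy at B3LYP-D3(BJ)/def2-SVP; lower means more negative or less positive, and a lower member is named only where the two differ by more than 1.0 kcal/mol.

In the gas phase, 3.8 kcal/mol is computed as the reaction energy of the benzyl member, 14.8 kcal/mol as that of the methoxy member; the difference comes to 11.0 kcal/mol, and the lower value belongs to the benzyl member.

The benzyl member's reaction energy in a conductor-like polarizable continuum model of acetonitrile amounts to 3.7 kcal/mol, the methoxy member's to 14.8 kcal/mol; the difference comes to 11.1 kcal/mol, and the lower value belongs to the benzyl member.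

The difference, the methoxy member's reaction energy less the benzyl member's, is itself a reaction energy: that of a formal exchange, the methoxy member's reaction run forwards and the benzyl member's run backwards.

As the medium changes, the benzyl member's reaction energy shifts by -0.1 kcal/mol, the methoxy member's by 0.0 kcal/mol; the difference was +11.0 kcal/mol and becomes +11.1 kcal/mol: a change of 0.1 kcal/mol.

For this class the count runs over 127 pairs, which draw on 106 reactions: signs aside, the median is 0.2 kcal/mol for a reaction energy's shift and 0.4 kcal/mol for a difference's change, and 0.6 kcal/mol bounds the change in eight pairs out of ten; of 108 pairs with a lower member in the gas phase, that member is still the lower in the conductor-like model of acetonitrile in 104, the other one in none, and the call is too close in 4; this pair is part of that count.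

Looking ahead to the next pair of this class, the difference in the gas phase is kept as the estimate in the conductor-like model of acetonitrile, with 0.6 kcal/mol either way covering eight cases out of ten; of the 108 ranked pairs the ranking survives in 104; here the difference is no steadier than a single reaction energy, whose median shift is 0.2 kcal/mol against 0.4 kcal/mol; whether the continuum model is right in itself, these counts do not say.

For this pair the rule is off by 0.1 kcal/mol, a miss within the 0.6 kcal/mol that covers eight pairs in ten; the benzyl member stays the lower member, in the gas phase and in the conductor-like model of acetonitrile.

How often such an estimate holds was counted on some computed cases of the class; for further cases it may hold less often.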